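A forecaster working blind on this step has the structures, the bonds that change, the level and the medium, and no number of the calculation. The step is drawn as `N[N:8](N)[CH2:7]C[NH:4][CH:9]=O>>C1[NH:4][CH2:7]1.N[N:8](N)[CH:9]=O`. On the left, C7 carries N8, which bears two amino groups, and an unlabelled methylene carbon links C7 to N4, which bears the formyl carbon C9. On the right, C7, N4 and that methylene carbon make up a three-membered ring, and the formyl carbon sits on N8 in a separate molecule. Two bonds form, C7-N4 and N8-C9, and two break, C7-N8 and N4-C9.

The forecaster pictured a single exchange of partners. It reasoned that N4 would attack C7 and displace N8. N8 would in turn attack C9 and displace N4, carrying the formyl group across. None of this should be easy. Closing a three-membered ring should be costly. The attacks at C7 and at C9 should be hard to arrange well in one cyclic array. The forecaster reasoned that N4 would be a poor nucleophile because its lone pair would be delocalized into the carbonyl. N8 should leave C7 reasonably well and attack C9 reasonably well, which would help somewhat. The forecaster judged that coupling the formyl transfer to the ring closure in one step would demand an energy above that of a single substitution. The forecaster reasoned that neither direction would have a strong driving force. Bonds should break and form in a balanced fashion, and the transition state should lie roughly midway. C7-N8 should be stretched clearly beyond a normal single bond and should stay short of separation. N8-C9 should be somewhat shorter than that breaking bond, with the nitrogen approaching a carbonyl carbon expected to pyramidalize partially.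

The optimised structure at the start of the path has a C7-N8 distance of 1.45 Å at the reactant end of the path and an N4-C9 distance of 1.37 Å. The saddle point has a C7-N8 distance of 2.42 Å at the transition state. The forecast of 2.05 Å for C7-N8 is 0.37 Å shorter than the calculated value. The bond that N8 makes to the formyl carbon ends with an N8-C9 distance of 1.36 Å at the product end of the path, and the saddle point has an N8-C9 distance of 1.61 Å at the transition state. The forecast of 1.90 Å for N8-C9 is 0.29 Å longer than the calculated value. At the same saddle point, the two remaining bonds stand at a C7-N4 distance of 2.00 Å and an N4-C9 distance of 1.51 Å.

The next question is how far each bond has come, and for this the bond orders are of Wiberg's kind, in the IAO basis and the charges are IAO charges, at B3LYP-D3(BJ)/def2-SVP. C7-N8 stands at 73% of its change in bond order at the transition state, and N8-C9 stands at 60% of its change in bond order. C7-N4 stands at 51% of its change in bond order, and N4-C9 stands at 31% of its change in bond order. On average the four forming and breaking bonds stand at 54% of their change in bond order. The blind forecast that the transition state would be central holds: this is a central transition state. Within that structure, along the path C7-N8 changes before N4-C9, and along the path N4-C9 lags behind N8-C9. The bond order of N4-C9 at the transition state, 0.84, is larger than that of C7-N8, 0.27.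

The energies remain. Energies are given in electronic energy at ωB97M-V/def2-TZVP//B3LYP-D3(BJ)/def2-SVP in the gas phase, unless something else is named, and a barrier is counted from the minimum at the reactant end of the path. The two ends of the step are separated by a 24.3 kcal/mol reaction energy in electronic energy between the minima at the two ends of the path at ωB97M-V/def2-TZVP//B3LYP-D3(BJ)/def2-SVP in the gas phase. At this level the step is further uphill than the forecaster expected in guessing that neither direction would have a strong driving force. Keeping the structures of the saddle point and of the minima on both sides as B3LYP-D3(BJ)/def2-SVP gave them, the barrier in electronic energy above the minimum at the reactant end of the path in the gas phase is 95.9 kcal/mol at B3LYP-D3(BJ)/def2-SVP, 99.3 kcal/mol at M06-2X/def2-TZVP and 97.7 kcal/mol at ωB97M-V/def2-TZVP. The blind forecast of 50.0 kcal/mol for the barrier in electronic energy above the minimum at the reactant end of the path at ωB97M-V/def2-TZVP//B3LYP-D3(BJ)/def2-SVP in the gas phase lies 47.7 kcal/mol under the calculated value.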